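Which bonds, named by their atom labels, have to be made and broken in `C[C@@:3]12[N:6]=[N:1][C@@H:7]([N:2]=[N:11]1)[C:8](CO)=[C:10]2C>>C[c:3]1[n:6][n:1][cH:7][c:8](CO)[c:10]1C.[N:2]#[N:11]`?

The step drawn here, read from left to right, is a retro-Diels-Alder loss of dinitrogen from the bicyclic adduct of an azine and an alkyne.

Two bonds break, C3-N11 and N2-C7, and no new bond joins two atoms that were apart. The reactant is a bicycle with C3 and C7 as its bridgeheads, linked by three two-atom bridges: N1-N6, N11-N2 and C10-C8, each drawn as a double bond. Any two of these bridges close a six-membered ring with the bridgeheads. C3 carries a methyl group and C7 a hydrogen. On the carbon bridge, C10 carries a second methyl group and C8 a hydroxymethyl group. The N11-N2 bridge leaves as dinitrogen: N11-N2 rises to a triple bond, and N2 and N11 now bear only each other. C3, N6, N1, C7, C8 and C10 make up the new six-membered ring, a pyridazine, in which C3 and C7 each have three neighbours. In that ring, C3-N6, C3-C10, C7-N1 and C7-C8 gain double-bond character, and N1-N6 and C10-C8 give up their double bonds.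

The geometries come from B3LYP-D3(BJ)/def2-SVP; the barriers, electronic energies in the gas phase, count from the reactant at its lowest located minimum. The barrier of this step: 2.0 kcal/mol at B3LYP-D3(BJ)/def2-SVP; 2.1 kcal/mol at B3LYP-D3(BJ)/def2-TZVP; the move, +0.1 kcal/mol. The 54 steps of its class computed alike show -0.5 kcal/mol in the median for that change, eight of ten between -0.6 kcal/mol and -0.4 kcal/mol: this step lies over the upper end of that span. The barrier at B3LYP-D3(BJ)/def2-TZVP of a next step computed alike is estimated by its barrier at B3LYP-D3(BJ)/def2-SVP with the class's median added, give or take 0.1 kcal/mol: eight of ten or more of the counted steps lay inside. By themselves this step's two barriers differ by 0.1 kcal/mol; the median puts the sum at 1.5 kcal/mol, a distance of 0.6 kcal/mol: outside the allowance; on this step the median added makes the miss larger, not smaller. This step is one of the 54 steps counted.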